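Student: How far does the barrier of `N[C:8]1=[N:3]C[C:5](=O)[NH:9]1>>[H]/[N:9]=[C:8](\N)[N:3]1C[C:5]1=O` depend on the kind of calculation, and what do I allow for on a next step of this sort?

Tutor: C5-N3 has to be made and N9-C5 has to be broken. What changes in this step is this: a carbon-nitrogen bond forms, a carbon-nitrogen bond breaks, a carbon-nitrogen single bond becomes a double bond and a carbon-nitrogen double bond becomes a single bond; the class of this step holds steps that start from one molecule, taken from two public data sets and computed anew, that share one pattern of such changes with it. Of a structure only the changing bonds, and which of them have an atom in common, decide on membership; 9 non-hydrogen atoms is the largest member's size.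

Take the reactant atom by atom. It is a five-membered ring of C8, N3, a methylene carbon, C5 and N9. C8 bears an amino group outside the ring, a double bond to N3 and a single bond to N9. N3 is joined to the methylene carbon, and that carbon is joined to C5. C5 is a carbonyl carbon, with its oxygen outside the ring, and its other single bond goes to N9, which carries one hydrogen.

In this step N3 replaces N9 as the nitrogen on C5: C5-N3 forms and N9-C5 breaks. N9-C8 rises to a double bond and C8-N3 drops to a single bond. At the saddle point the reacting atoms C5, N9, C8 and N3 form a ring of four atoms.

The product has a new three-membered ring of N3, the methylene carbon and C5. N9 now stands outside any ring, bearing its hydrogen and doubly bonded to C8.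

Barriers from the minimum at the reactant end of the path, in electronic energy, in the gas phase, on geometries optimised at B3LYP-D3(BJ)/def2-SVP. The barrier of this step: 70.0 kcal/mol at B3LYP-D3(BJ)/def2-SVP; 67.7 kcal/mol at ωB97M-V/def2-TZVP; the move, -2.3 kcal/mol. Of its class 83 steps are computed alike: for them that move has a median of -0.6 kcal/mol, and eight of ten lie between -2.2 kcal/mol and +4.5 kcal/mol: this step lies under the lower end of that span. A median move of -0.6 kcal/mol is less than the scatter around it: the allowance counts for more than the median; take the barrier at B3LYP-D3(BJ)/def2-SVP of a next step computed alike and add the median of its class; the barrier at ωB97M-V/def2-TZVP should lie within 5.1 kcal/mol of that: it held in eight of ten or more of these steps. Left as it stands, this step's 70.0 kcal/mol at B3LYP-D3(BJ)/def2-SVP lies 2.3 kcal/mol from its barrier at ωB97M-V/def2-TZVP; once the median is added the distance is 1.7 kcal/mol (the sum: 69.4 kcal/mol): within the allowance; the allowance is the greater distance from the median to an end of the span, so a step past the end nearer the median may still lie within it. This step is itself among the 83 steps counted.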